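The bonds to be made and broken can be read off the drawn reaction `C/[N:6]=[C:3](\c1ccc(Br)cc1)[O:8][c:1]1ccccc1>>C[N:6]([C:3](c1ccc(Br)cc1)=[O:8])[c:1]1ccccc1`: C1-N6 forms and C1-O8 breaks. C1 is the ring carbon of the phenyl group, so that group leaves O8 and ends up on N6. The methyl group stays on N6, and the bromophenyl ring stays on C3. The bonds around C3 change as well. In the reactant, N6 is double-bonded to C3 and O8 is single-bonded to it, whereas the product carries a carbonyl group at C3. O8-C3 rises to a double bond, and C3-N6 drops to a single bond. Both sides hold the same atoms, with one molecule on the left and one on the right. The step drawn here, read from left to right, is a Chapman rearrangement.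

The saddle point and the minima on both sides were optimised at B3LYP-D3(BJ)/def2-SVP, and every other level here is a single point on those geometries. Two questions are open. How high is the barrier for moving the phenyl group from oxygen to nitrogen? And how far does that number differ from level to level for this one saddle point?

Unless something else is named, an energy here is an electronic energy at B3LYP-D3(BJ)/def2-SVP in the gas phase, and a barrier is counted from the reactant at its lowest located minimum. The first comparison keeps the functional and changes the basis set: set against B3LYP-D3(BJ)/def2-SVP, B3LYP-D3(BJ)/def2-TZVP//B3LYP-D3(BJ)/def2-SVP moves the barrier, counted from the reactant at its lowest located minimum, by 0.1 kcal/mol, which counts as about the same, both in electronic energy in the gas phase. The next level brings another functional as well as another basis set: set against B3LYP-D3(BJ)/def2-SVP, PBE0-D3(BJ)/def2-TZVP//B3LYP-D3(BJ)/def2-SVP lowers the barrier, counted from the reactant at its lowest located minimum, by 1.5 kcal/mol, both in electronic energy in the gas phase. The third comparison again changes both: set against B3LYP-D3(BJ)/def2-SVP, ωB97X-D/def2-TZVP//B3LYP-D3(BJ)/def2-SVP raises the barrier, counted from the reactant at its lowest located minimum, by 1.1 kcal/mol, both in electronic energy in the gas phase.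

The barriers themselves come in the same order of levels, starting from the level of the geometry: the barrier in electronic energy above the reactant at its lowest located minimum in the gas phase, always with the saddle point and the minima on both sides as optimised at B3LYP-D3(BJ)/def2-SVP, comes to 39.7 kcal/mol at B3LYP-D3(BJ)/def2-SVP, 39.7 kcal/mol at B3LYP-D3(BJ)/def2-TZVP, 38.1 kcal/mol at PBE0-D3(BJ)/def2-TZVP and 40.8 kcal/mol at ωB97X-D/def2-TZVP.

The other end of the path raises a further question: how does the product stand against the reactant at each of these levels? For the step from `C/N=C(/Oc1ccccc1)c1ccc(Br)cc1` to `CN(C(=O)c1ccc(Br)cc1)c1ccccc1`, the starting entry is a reaction energy of -22.4 kcal/mol in electronic energy between the separate, relaxed molecules of the two sides at B3LYP-D3(BJ)/def2-SVP in the gas phase. The change of basis set gives a reaction energy of -21.0 kcal/mol in electronic energy between the separate, relaxed molecules of the two sides at B3LYP-D3(BJ)/def2-TZVP//B3LYP-D3(BJ)/def2-SVP in the gas phase. Next comes a reaction energy of -21.6 kcal/mol in electronic energy between the separate, relaxed molecules of the two sides at PBE0-D3(BJ)/def2-TZVP//B3LYP-D3(BJ)/def2-SVP in the gas phase. The final entry is a reaction energy of -21.5 kcal/mol in electronic energy between the separate, relaxed molecules of the two sides at ωB97X-D/def2-TZVP//B3LYP-D3(BJ)/def2-SVP in the gas phase.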